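`[CuH:1]<-1(<-[CH2:4]=[CH:5]1Cn1c(=O)n2c(c(Br)nc2Cc2ccccc2)cn1)<-[C:3]1N(CCN1c1c(cc(C)cc1C)C)c1c(cc(C)cc1C)C`

A: Next to Cu1 sit three groups: a hydride H1, a carbene carbon C3, and an alkene held side-on through C4 and C5. `[CuH:1]<-1(<-[CH2:4]=[CH:5]1Cn1c(=O)n2c(c(Br)nc2Cc2ccccc2)cn1)<-[C:3]1N(CCN1c1c(cc(C)cc1C)C)c1c(cc(C)cc1C)C>>[Cu:1](<-[C:3]1N(c2c(C)cc(cc2C)C)CCN1c1c(cc(C)cc1C)C)[C@H:5](Cn1c(=O)n2c(nc(c2cn1)Br)Cc1ccccc1)[CH3:4]`

B: What is the carbene?

A: In the starting complex Cu1 carries a dimesityl imidazolidinylidene carbene.

B: And the alkene?

A: C4 is its terminal methylene. C5 carries a methylene link to a ring nitrogen of a fused system of a five-membered and a six-membered ring, and that system bears a bromine and a benzyl group.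

B: What kind of step is this?

A: As drawn, the step is an insertion of an alkene into a copper-hydrogen bond that leaves copper on the inner carbon.

B: Which bonds take part?

A: As the drawing has it, C4-H1 forms, and Cu1-H1 and Cu1-C4 break. In the drawn end, Cu1 is bonded to C3 and C5, and C4 has become a methyl group.

B: Did the calculation choose the carbon that receives H1?

A: The direction of addition was fixed by the drawing and not chosen by the calculation, and the direction with Cu1 on C4 is not covered here.

B: Would the hydride take another group of the molecule first?

A: Whether the hydride would take another group of the molecule first was not examined.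

B: Let us turn to the calculation.

A: The source of geometries and energies is a neural network potential, OrbMol v2; OrbMol v2 approximates ωB97M-V/def2-TZVPD, and a small network trained at that level on similar steps corrected both geometries and energies.

B: Which spin state was used?

A: The complex was computed as a singlet at all three points.

B: Take the bonds at copper first, then the alkene.

A: Cu1-H1 goes from 1.56 Å at the start to 1.60 Å in the transition state. Cu1-C4 is 2.02 Å both at the start and at the saddle point. C5-C4 is 1.38 Å at the start and 1.45 Å at the transition state.

B: And the bond that forms, with the carbene bond beside it?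

A: C4-H1 reads 1.59 Å in the transition structure. Cu1-C3 measures 1.90 Å in the transition state.

B: What is the shape at the end?

A: No bond lengths are quoted for the end, as too few were checked.

B: Now the energies, please.

A: Gas-phase electronic energy is meant, counted from the first minimum.

B: What does the path look like from there?

A: The path begins with a climb of 12.4 kcal/mol to the saddle point.

B: How many conformers were followed?

A: The path started from one starting conformer.

B: Where does the path finish?

A: The second minimum sits 20.1 kcal/mol below the first, and the end then has a return barrier of 32.5 kcal/mol.

B: Is anything left out of these energies?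

A: The electronic energies include no zero-point energy, while a hydrogen moves in this step.

B: Did the calculation go on to other steps?

A: Just this step of the cycle was computed.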